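`C[c:7]1[n:8][n:3](-c2ccccc2Cl)[c:6](=O)[o:9]1`

On the ring of the starting material, C7 carries a methyl group and N3 carries a phenyl ring with a chlorine on the carbon next to the point of attachment, as drawn in `C[c:7]1[n:8][n:3](-c2ccccc2Cl)[c:6](=O)[o:9]1>>C[C:7]#[N+:8][N-:3]c1ccccc1Cl.O=[C:6]=[O:9]`. The step drawn here, read from left to right, is a loss of carbon dioxide from a 1,3,4-oxadiazol-2(3H)-one to a nitrile imine. The starting ring has five atoms: C7, N8, N3, C6 and O9. C6 is the carbonyl carbon, bonded to N3 and O9 within the ring and to its carbonyl oxygen outside it, while N8 links C7 to N3. In the starting material, N3 has three bonded neighbours: N8, C6 and the aryl carbon. C7 also has three: N8, O9 and the methyl carbon. Two ring bonds break: C7-O9 and N3-C6. One fragment is carbon dioxide, made up of C6, O9 and the carbonyl oxygen, and there C6-O9 rises to a double bond. The other fragment is the open chain of C7, N8 and N3. In that chain, a triple bond joins C7 and N8, N8 bears a formal positive charge and N3 bears a formal negative charge. As its zero a barrier has the reactant at its lowest located minimum; every structure stays as optimised in the gas phase; a solvent model changes the energy alone; one level serves throughout, B3LYP-D3(BJ)/def2-SVP, and the energies are electronic. From a conductor-like polarizable continuum model of acetonitrile to the SMD (solvation model based on density) continuum model of acetonitrile this step's barrier goes from 48.2 kcal/mol to 48.3 kcal/mol: the change of model shifts the barrier by +0.1 kcal/mol. Among the steps counted for the class, 111 in all, the shifts centre on a median of +0.5 kcal/mol, with eight of ten inside +0.2 kcal/mol to +0.8 kcal/mol; this step, itself counted, lies below that span. As for a further step of this class, the class's rule gives that step's barrier in the SMD model of acetonitrile as the one in the conductor-like model of acetonitrile plus 0.5 kcal/mol, the margin being 0.3 kcal/mol (so far does the span reach from its median); no error of a continuum model is in that margin, only the spread of the shift; more than half of the median shift is margin here (0.3 kcal/mol of 0.5 kcal/mol): the direction carries to a further step, the size much less so. Worked through for this step, 48.2 kcal/mol plus 0.5 kcal/mol equals 48.7 kcal/mol; the barrier computed in the SMD model of acetonitrile is 48.3 kcal/mol, and that leaves 0.4 kcal/mol, outside the margin; with nothing added the gap would be 0.1 kcal/mol: on this step the rule does worse than leaving the barrier as it is.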